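Note to self, reading `COC(=O)[c:4]1[n:5][n:2][n:1](-c2cccc(C#N)c2)[n:7]1>>COC(=O)[C:4]#[N+:7][N-:1]c1cccc(C#N)c1.[N:5]#[N:2]` from the substituents inward: C4 carries a methyl ester group, joined through its carbonyl carbon, and N1 carries a phenyl ring, attached directly, with a cyano group at the meta position of that ring. The step drawn here, read from left to right, is a loss of dinitrogen from a 2,5-disubstituted tetrazole to a nitrile imine. Careful with the labels: they are tags on atoms and do not follow the ring numbering in that name.

The ring has five atoms, one carbon and four nitrogens. Going round it: C4, N5, N2, N1, N7, and back to C4. N7 stands between the two substituted atoms and is bonded to C4 and N1. N5 and N2 are the adjacent pair on the other side: N5 is bonded to C4 and N2, and N2 is bonded to N5 and N1. None of N2, N5 and N7 bears a substituent, and the whole reacting set is the ring itself. The ester carbonyl, the methoxy group, the phenyl ring and the cyano group are drawn unchanged on both sides.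

Two ring bonds break: C4-N5 breaks and N1-N2 breaks. These two bonds lie on either side of the N2-N5 pair, so the ring is cut into two pieces, and one molecule gives two. The pair N2 and N5 becomes the dinitrogen molecule, with N2-N5 drawn as a triple bond. The other piece is an open chain of C4, N7 and N1 in that order, with C4-N7 drawn as a triple bond, a formal plus charge on N7 and a formal minus charge on N1. C4 bears the ester group and N1 bears the aryl ring.

Counted from the reactant at its lowest located minimum; in this class one molecule passes through the saddle point; all at B3LYP-D3(BJ)/def2-SVP, geometries and harmonic frequencies too, as an ideal gas at 298.15 K and 1 atm. A Gibbs free energy of activation adds to the electronic barrier the changes in zero-point energy, thermal enthalpy and, times minus the temperature, entropy. 34.0 kcal/mol in electronic energy, 28.8 kcal/mol in free energy: a correction of -5.2 kcal/mol. By itself the entropy term is -2.3 kcal/mol: on one molecule's way to the saddle point, translation and nearly all rotation stay as they were. 197 reactions of the class are counted: their median correction is -4.7 kcal/mol, and four of five run from -5.0 kcal/mol to -4.1 kcal/mol; here it lies under that range. What to try on a further reaction of the class: take off 4.7 kcal/mol, allow a margin of 0.6 kcal/mol; at least four cases in five stayed inside that. Here: 29.3 kcal/mol with the median correction, 28.8 kcal/mol by the calculation: 0.5 kcal/mol apart, inside the margin; the margin is the longer of that range's two sides from the median, so a reaction beyond the end nearer the median can still lie inside it.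

How often such an estimate holds was counted on some computed cases of the class; for further cases it may hold less often.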